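Note to self: read the drawing before anything else. In `CC[C:6]#[C:3]COC(C)=O` an ethyl group sits on C6, and on C3 sits a methylene that leads through an oxygen into the ester group, whose far end is a methyl group. In `[Cl:1][C:9][Cl:8]` C9 carries Cl1 and Cl8 and nothing else. The step as drawn: `[Cl:1][C:9][Cl:8].CC[C:6]#[C:3]COC(C)=O>>CC[C:6]1=[C:3](COC(C)=O)[C@:9]1([Cl:1])[Cl:8]`. As drawn, from left to right, this step is an addition of a singlet carbene to an alkyne (a cyclopropene forms). The left side holds two separate molecules, the right side one molecule, `CC[C:6]1=[C:3](COC(C)=O)[C@:9]1([Cl:1])[Cl:8]`. On the left C9 is bonded to two atoms, both chlorine. Neither C6 nor C3 bears a hydrogen, on either side. New on the product side are C9-C6 and C9-C3. No drawn bond is gone. C6-C3 is the triple bond of the alkyne on the left and is drawn double on the right. The ring in the product has three atoms. In the product C9 is bonded to four atoms: Cl1, Cl8, C6 and C3. No atom on either side carries a formal charge. Electronic energies in the gas phase are used throughout; both levels are run on one set of geometries, from B3LYP-D3(BJ)/def2-SVP; by reaction energy is meant the difference between the separate, relaxed molecules of the two sides. The reaction energy of this step is -68.1 kcal/mol at B3LYP/def2-SVP, -76.4 kcal/mol at B3LYP-D3(BJ)/def2-SVP: the reaction energy shifts by -8.3 kcal/mol. Over 239 counted steps of this class, the median shift is -4.7 kcal/mol and eight of ten fall between -7.8 kcal/mol and -3.3 kcal/mol; this step, one of those counted, lies under that span. On a further step of the class, the reaction energy at B3LYP-D3(BJ)/def2-SVP is estimated as the one at B3LYP/def2-SVP less 4.7 kcal/mol, give or take 3.1 kcal/mol, as far as that span reaches from the median; the margin is on the shift between the two levels alone, not on how accurate either level is. For this step the rule yields -68.1 kcal/mol less 4.7 kcal/mol, that is -72.8 kcal/mol; at B3LYP-D3(BJ)/def2-SVP the calculation gives -76.4 kcal/mol, 3.6 kcal/mol away, outside the margin. For steps of this kind the more reliable ωB97M-V/def2-TZVP puts the reaction energy about 6 kcal/mol higher than B3LYP-D3(BJ)/def2-SVP does, which would make it about -70 kcal/mol for this step.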